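`C[Si](C)(C)C[C@H:4](C)[C:2](=O)[N:5]=[N+:3]=[N-:1]`

As drawn, the carbon C4 carries a hydrogen, a methyl group and a trimethylsilylmethyl group, whose methylene links C4 to a silicon atom bearing three methyl groups of its own. The fourth neighbour of C4 is the carbonyl carbon C2, which holds a doubly bonded oxygen and the nitrogen N5. N5 is the inner end of an azide chain that runs on through N3 to N1, with a positive formal charge on N3, a negative formal charge on N1 and none on N5. The whole molecule is the azide `C[C@@H](C[Si](C)(C)C)C(=O)N=[N+]=[N-]`, labelled `C[Si](C)(C)C[C@H:4](C)[C:2](=O)[N:5]=[N+:3]=[N-:1]`. C4 is its one stereocentre.

The reaction, with every reacting atom labelled, is `C[Si](C)(C)C[C@H:4](C)[C:2](=O)[N:5]=[N+:3]=[N-:1]>>C[Si](C)(C)C[C@H:4](C)[N:5]=[C:2]=O.[N:3]#[N:1]`. Two bonds break in this step and one forms. C4-C2 breaks and C4-N5 forms, so the carbon C4 moves from C2 to the neighbouring nitrogen. N5-N3 breaks, and this detaches N3 and N1 from the rest of the molecule as dinitrogen, `[N:3]#[N:1]`. In that molecule, N3-N1 rises to a triple bond. C2-N5 rises to a double bond.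

The organic product is the isocyanate `C[C@@H](C[Si](C)(C)C)N=C=O`, labelled `C[Si](C)(C)C[C@H:4](C)[N:5]=[C:2]=O`. C2 keeps its oxygen and now stands between N5 and that oxygen, at the end of the chain. The hydrogen, the methyl group and the trimethylsilylmethyl group all remain on C4, and the silicon atom remains one methylene away from it. In the drawing of the product, N5 takes the place that C2 has at the stereocentre in the drawing of the azide, and the other three groups keep theirs.

This reaction's class has a card, which rests on 34 reactions of our own computing; each is, as drawn, a Curtius rearrangement, and has a path that joins its two ends; all of them start from an acyl azide in which a secondary carbon shifts (Curtius). At ωB97M-V/def2-TZVP//B3LYP-D3(BJ)/def2-SVP in the gas phase, all energies are electronic; a barrier counts from the minimum at the reactant end of the path. From 25.7 kcal/mol to 29.6 kcal/mol run the middle eight tenths of the card's barriers; the median of all is 26.5 kcal/mol. How far such an estimate carries, the members show: left out in turn and given the median of the others, they are missed by 1.1 kcal/mol on the mean; for 79% of them the estimate lies within two kcal/mol. The card's estimate for this reaction, made without it, comes to 26.5 kcal/mol. The calculation gives a barrier of 26.6 kcal/mol. That lies inside the span of the card's middle eight tenths. The estimate came out 0.1 kcal/mol too low, a miss smaller than the card's mean error of 1.1 kcal/mol. At the saddle point, C4-N5 measures 2.19 Å to 2.26 Å in eight of ten of the card's reactions, 2.20 Å by the card's estimate and 2.21 Å in the calculation; C4-C2 measures 1.60 Å to 1.64 Å in eight of ten of the card's reactions, 1.60 Å by the card's estimate and 1.61 Å in the calculation; N5-N3 measures 1.75 Å to 1.81 Å in eight of ten of the card's reactions, 1.79 Å by the card's estimate and 1.77 Å in the calculation. By how far its bonds have changed, this is an early transition state.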